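Student: What does this ring lose, which of its bonds change, and how high is the barrier?

Tutor: Begin with the groups around the sulfur in the drawing: `CC(=O)N(C)[C:4]1=[CH:9][CH:2]=[C:3](C)[CH2:5][S:10](=O)(=O)[CH2:1]1>>CC(=O)N(C)[C:4](/[CH:9]=[CH:2]\[C:3](C)=[CH2:5])=[CH2:1].O=[S:10]=O`. The step drawn here, read from left to right, is a cheletropic loss of sulfur dioxide from a 2,7-dihydrothiepine 1,1-dioxide to a hexa-1,3,5-triene whose middle double bond is cis along the chain. The ring of the reactant has seven atoms: S10, then C1, C4, C9, C2, C3 and C5 in turn. S10 carries two oxygens and is bonded to the methylene carbons C1 and C5, each of which bears two hydrogens. Next to C1 stands C4, which carries an amide nitrogen, and that nitrogen bears a methyl group and an acetyl group. Next to C5 stands C3, which carries a methyl group. C4 is joined to C9 by a double bond and C3 to C2 by another, C9 and C2 bear one hydrogen each, and the single bond C2-C9 links the two double bonds. Two bonds break, C5-S10 and C1-S10, and S10 departs with its two oxygens as sulfur dioxide. At one end of the opened ring C4-C1 rises to a double bond, and at the other end C5-C3 rises to a double bond. C9-C4 drops to a single bond, C3-C2 drops to a single bond, and C2-C9 rises to a double bond. The organic product is an open chain with C1 and C5 as its methylene ends. Counted from the reactant at its lowest located minimum: electronic energies, gas phase, geometries from B3LYP-D3(BJ)/def2-SVP throughout. From B3LYP-D3(BJ)/def2-SVP to ωB97M-V/def2-TZVP this step's barrier goes from 19.9 kcal/mol to 35.3 kcal/mol: by +15.4 kcal/mol. The 109 steps of its class computed alike show +16.9 kcal/mol in the median for that change, eight of ten between +16.1 kcal/mol and +17.3 kcal/mol: this step lies under the lower end of that span. The barrier at ωB97M-V/def2-TZVP of a next step computed alike is estimated by its barrier at B3LYP-D3(BJ)/def2-SVP with the class's median added, give or take 0.8 kcal/mol: eight of ten or more of the counted steps lay inside. 15.4 kcal/mol is this step's miss with nothing added, 1.5 kcal/mol its miss with the median added (19.9 kcal/mol gives 36.8 kcal/mol, against 35.3 kcal/mol at ωB97M-V/def2-TZVP); the second is outside the allowance. This step is one of the 109 steps counted.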